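`C/[N:3]=[N+:5](\C)[N-:4]c1cc(F)cc(F)c1.Br[C:9]#[CH:8]>>C[N:3]1[N:5](C)[N:4](c2cc(F)cc(F)c2)[CH:8]=[C:9]1Br`

`C/[N:3]=[N+:5](\C)[N-:4]C(=O)C(F)(F)F.Br[C:9]#[CH:8]>>C[N:3]1[N:5](C)[N:4](C(=O)C(F)(F)F)[CH:8]=[C:9]1Br`

One class holds both reactions shown: taken from left to right as drawn, either one is a 1,3-dipolar cycloaddition of an azimine to an alkyne.

The 3,5-difluorophenyl member and the trifluoroacetyl member share one alkyne on the left-hand side, bromoacetylene, with the bromine on C9 and the hydrogen on C8. Its partner in each is an azimine, an open chain of three nitrogen atoms in the order N3, N5, N4: N3 and N5 each carry a methyl group and are joined by a double bond, N5 bears a formal positive charge and N4 a formal negative charge. On the right-hand side of each member stands one molecule, a five-membered ring of N3, N5, N4, C8 and C9 with no formal charges. Two bonds are new there: N3-C9 forms between one end of the chain and the bromine-bearing carbon, and N4-C8 forms between the other end and the hydrogen-bearing carbon. No bond of the left-hand side is gone. The N3-N5 double bond drops to a single bond, and the triple bond C9-C8 is a double bond in the ring. The one group that is changed is the substituent on N4. In the 3,5-difluorophenyl member it is a benzene ring joined through a carbon atom and bearing two fluorine atoms; in the trifluoroacetyl member it is joined through its carbonyl carbon. On the left-hand side that group sits on N4, the negatively charged chain end, an atom with a bond to form. On the right-hand side it sits on N4 as a ring atom, next to C8 and N5.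

Either member's reaction energy is a difference between the separate, relaxed molecules of the two sides: right-hand side less left-hand side; only the level changes; the reaction energies stay electronic and in the gas phase; two reaction energies within 1.0 kcal/mol of each other are too close to call; otherwise the more negative one is named as the lower; at neither level is a structure relaxed again: reactants and products stand as optimised at B3LYP-D3(BJ)/def2-SVP.

The reaction energies at B3LYP/def2-SVP are -53.0 kcal/mol (the 3,5-difluorophenyl member) and -61.0 kcal/mol (the trifluoroacetyl member), so that the trifluoroacetyl member lies 8.0 kcal/mol lower.

Taken at B3LYP-D3(BJ)/def2-SVP, the reaction energy is -61.2 kcal/mol in the 3,5-difluorophenyl member's case and -69.0 kcal/mol in the trifluoroacetyl member's: a difference of 7.8 kcal/mol, and the trifluoroacetyl member lies lower.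

Subtracting the 3,5-difluorophenyl member's reaction energy from the trifluoroacetyl member's gives the energy of a formal exchange: the trifluoroacetyl member's reaction forwards, the 3,5-difluorophenyl member's backwards.

On going from B3LYP/def2-SVP to B3LYP-D3(BJ)/def2-SVP the reaction energy of the 3,5-difluorophenyl member shifts by -8.2 kcal/mol, the one of the trifluoroacetyl member by -8.0 kcal/mol; that takes the difference from -8.0 kcal/mol to -7.8 kcal/mol: a change of 0.2 kcal/mol.

For this class the count runs over 570 pairs, which draw on 377 reactions: the median shift of a reaction energy is 8.0 kcal/mol in size, the median change of a difference 0.4 kcal/mol; eight in ten differences change by 0.9 kcal/mol or less; a lower member can be named at B3LYP/def2-SVP in 460 pairs: at B3LYP-D3(BJ)/def2-SVP the same member is lower in 424, the other in none, and the call is too close in 36; this pair is part of that count.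

Given a further pair from this class, no correction is applied: the difference at B3LYP/def2-SVP is taken over at B3LYP-D3(BJ)/def2-SVP, and eight times out of ten that misses by 0.9 kcal/mol or less; of the 460 ranked pairs the ranking survives in 424; single reaction energies are shifted at least twice as much, 8.0 kcal/mol against 0.4 kcal/mol in the median; what is measured is the change of level, not the error of either level.

Carried over unchanged, this pair's difference would be off by 0.2 kcal/mol, within the 0.9 kcal/mol allowed; and the trifluoroacetyl member keeps the lower reaction energy from B3LYP/def2-SVP to B3LYP-D3(BJ)/def2-SVP.

How often such an estimate holds was counted on some computed cases of the class; for further cases it may hold less often.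

On the same geometries the more reliable ωB97M-V/def2-TZVP gives reaction energies of -62.3 kcal/mol for the 3,5-difluorophenyl member and -66.3 kcal/mol for the trifluoroacetyl member.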